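Six atoms form the ring in which the bonds change at the saddle point, and they can be read from the reaction as drawn: `C/[CH:2]=[CH:4]\[CH2:3][O:6]/[CH:9]=[CH:5]/c1cccc(C#N)c1>>C[C@@H:2]([CH:4]=[CH2:3])[C@H:5](c1cccc(C#N)c1)[CH:9]=[O:6]`. Starting at C2, the ring passes through C4, C3, O6, C9 and C5 and closes back on C2. Its shape at the saddle point is a chair.

The step drawn here, read from left to right, is a Claisen-type [3,3]-sigmatropic rearrangement of an allyl vinyl or allyl aryl ether, sulfide or amine.

Which bonds change along this ring? In the reactant O6 links C3 to C9, C9 is doubly bonded to C5, and C5 bears the benzene ring with its cyano group. Further round, C4 is doubly bonded to C2, which carries the methyl group. C5-C2 forms and O6-C3 breaks. C9-O6 rises to a double bond, C3-C4 rises to a double bond, C5-C9 drops to a single bond and C4-C2 drops to a single bond. In the product C5 carries the benzene ring and C2 the methyl group, and these two carbons are directly bonded.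

Where do the structures come from? The saddle point and the minima on both sides were optimised at B3LYP-D3(BJ)/def2-SVP, and every other level here is a single point on those geometries. The setting, unless another is named: electronic energy, B3LYP-D3(BJ)/def2-SVP, the gas phase, with a barrier measured from the reactant at its lowest located minimum.

What happens to the barrier when the same structures go to B3LYP-D3(BJ)/def2-TZVP? Set against B3LYP-D3(BJ)/def2-SVP, B3LYP-D3(BJ)/def2-TZVP//B3LYP-D3(BJ)/def2-SVP lowers the barrier, counted from the reactant at its lowest located minimum, by 1.5 kcal/mol; both barriers are in electronic energy in the gas phase.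

And at M06-2X/6-311+G(d,p)? Set against B3LYP-D3(BJ)/def2-SVP, M06-2X/6-311+G(d,p)//B3LYP-D3(BJ)/def2-SVP raises the barrier, counted from the reactant at its lowest located minimum, by 5.7 kcal/mol; both barriers are in electronic energy in the gas phase.

The remaining level is ωB97X-D/6-311+G(d,p). Set against B3LYP-D3(BJ)/def2-SVP, ωB97X-D/6-311+G(d,p)//B3LYP-D3(BJ)/def2-SVP raises the barrier, counted from the reactant at its lowest located minimum, by 4.5 kcal/mol; both barriers are in electronic energy in the gas phase.

With the shifts settled, how high is the barrier at each level? One set of structures, the saddle point and the minima on both sides as optimised at B3LYP-D3(BJ)/def2-SVP, gives a barrier in electronic energy above the reactant at its lowest located minimum in the gas phase of 25.2 kcal/mol at B3LYP-D3(BJ)/def2-SVP, 23.7 kcal/mol at B3LYP-D3(BJ)/def2-TZVP, 30.9 kcal/mol at M06-2X/6-311+G(d,p) and 29.7 kcal/mol at ωB97X-D/6-311+G(d,p).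

What then separates the reactant from the product in energy? At the level of the geometry, the calculation has a reaction energy of -11.4 kcal/mol at B3LYP-D3(BJ)/def2-SVP in the gas phase, in electronic energy, between the reactant and the product, each at its lowest located minimum. Beside it stands a reaction energy of -10.8 kcal/mol at B3LYP-D3(BJ)/def2-TZVP//B3LYP-D3(BJ)/def2-SVP in the gas phase, in electronic energy, between the reactant and the product, each at its lowest located minimum. The third level gives a reaction energy of -13.7 kcal/mol at M06-2X/6-311+G(d,p)//B3LYP-D3(BJ)/def2-SVP in the gas phase, in electronic energy, between the reactant and the product, each at its lowest located minimum. The fourth level gives a reaction energy of -15.7 kcal/mol at ωB97X-D/6-311+G(d,p)//B3LYP-D3(BJ)/def2-SVP in the gas phase, in electronic energy, between the reactant and the product, each at its lowest located minimum.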